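Student: In `COC(=O)c1ccc(/[C:7]([CH3:2])=[CH:3]/[C:9](C)=[O:6])cc1>>COC(=O)c1ccc([C:7](=[CH2:2])/[CH:3]=[C:9](/C)[OH:6])cc1`, which bonds have to be made and broken, and what stands at the atoms that react?

Tutor: The bond to be made is H2-O6, and the bond to be broken is H2-C2. The step drawn here, read from left to right, is a [1,5] sigmatropic shift of hydrogen from a methyl group, cis to the carbonyl group, to the oxygen of an enone or enal, giving a dienol. Let us take the two molecules in turn. The reactant, `COC(=O)c1ccc(/[C:7]([CH3:2])=[CH:3]/[C:9](C)=[O:6])cc1`, is the enone. Its benzene ring bears a methyl ester group and, on the ring carbon opposite, the enone chain, attached through C7. C7 has three partners: the ring, the methyl carbon C2, and C3, to which it is joined by a double bond. C3 bears one hydrogen and is singly bonded to the carbonyl carbon C9. C9 bears a second methyl group and the doubly bonded oxygen O6. C2 holds three hydrogens, and H2 is one of them. The product, `[CH2:2]=[C:7](/[CH:3]=[C:9](/C)[OH:6])c1ccc(C(=O)OC)cc1`, is the dienol. In it the former H2 stands on O6, five atoms along the chain C2, C7, C3, C9, O6 from where it began, and O6 is now the oxygen of a hydroxyl group on C9. C2 keeps two hydrogens and forms a terminal methylene group. Along the chain, C2-C7 rises to a double bond, C7-C3 drops to a single bond, C3-C9 rises to a double bond, and C9-O6 drops to a single bond. All barriers rest on electronic energies from B3LYP-D3(BJ)/def2-SVP; no structure was relaxed in a solvent model: each such model acts on the gas-phase geometries as they are; barriers are heights above the reactant at its lowest located minimum. For this step the calculation gives a barrier of 26.4 kcal/mol in the gas phase and of 27.8 kcal/mol in a conductor-like polarizable continuum model of acetonitrile; that makes a shift of +1.4 kcal/mol. Among the steps counted for the class, 169 in all, the barrier shifts by a median of +1.1 kcal/mol, in eight of ten steps by +0.7 kcal/mol to +1.5 kcal/mol; this step is one of the counted; it lies within that span. When a further step of the class is taken up, add 1.1 kcal/mol to its barrier in the gas phase to estimate the one in the conductor-like model of acetonitrile, plus or minus 0.4 kcal/mol, the farthest that the span runs from its median; the margin is on the shift alone, not on how true the continuum model is. Worked through for this step, 26.4 kcal/mol plus 1.1 kcal/mol equals 27.5 kcal/mol, while the conductor-like model of acetonitrile gives 27.8 kcal/mol, a distance of 0.3 kcal/mol, inside the margin; the barrier in the gas phase, left as it is, lies 1.4 kcal/mol from the value computed in the conductor-like model of acetonitrile.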